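I start from the drawn step, `C[CH2:1][OH:9].CCOC(C)(C)[CH:5]=[O:6]>>C[CH:1]=[O:9].CCOC(C)(C)[CH2:5][OH:6]`, and from its four bonds: H1-C5 and H9-O6 form, H1-C1 and O9-H9 break. C1 carries a methyl group, O9 and H1. C5 is the carbonyl carbon, joined to the carbon that bears the ethoxy group and two methyl groups. H1 travels from C1 to C5. H9 travels from O9 to O6. C1-O9 rises to a double bond. C5-O6 drops to a single bond. As drawn, from left to right, this step is an uncatalysed transfer of two hydrogens from an alcohol to a carbonyl group.

The saddle point and the minima on both sides were optimised at B3LYP-D3(BJ)/def2-SVP. Every other level here is a single point on those structures. How high is the barrier at the geometry's own level? What does each of the other four levels do to that barrier? How large is the reaction energy at each level? For the energies I fix the convention: unless something else is named, an energy here is an electronic energy at B3LYP-D3(BJ)/def2-SVP in the gas phase and a barrier is counted from the separated molecules.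

I take the shifts one level at a time. Two of the four levels carry the same stem in their names as the geometry's own level, and I begin with those. Set against B3LYP-D3(BJ)/def2-SVP, B3LYP/6-31G(d)//B3LYP-D3(BJ)/def2-SVP raises the barrier, counted from the separated molecules, by 10.8 kcal/mol; both barriers are in electronic energy in the gas phase. I stay with that stem for one step. Set against B3LYP-D3(BJ)/def2-SVP, B3LYP-D3(BJ)/def2-TZVP//B3LYP-D3(BJ)/def2-SVP raises the barrier, counted from the separated molecules, by 7.2 kcal/mol; both barriers are in electronic energy in the gas phase. Now I leave it for the two levels with another name. Set against B3LYP-D3(BJ)/def2-SVP, ωB97M-V/def2-TZVP//B3LYP-D3(BJ)/def2-SVP raises the barrier, counted from the separated molecules, by 10.6 kcal/mol; both barriers are in electronic energy in the gas phase. One level remains. Set against B3LYP-D3(BJ)/def2-SVP, ωB97X-D/6-311+G(d,p)//B3LYP-D3(BJ)/def2-SVP raises the barrier, counted from the separated molecules, by 9.4 kcal/mol; both barriers are in electronic energy in the gas phase.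

What are the barriers themselves? I keep the same order of levels, and the geometry's own level stands at the head this time. Keeping the structures of the saddle point and of the minima on both sides as B3LYP-D3(BJ)/def2-SVP gave them, the barrier in electronic energy above the separated molecules in the gas phase is 16.7 kcal/mol at B3LYP-D3(BJ)/def2-SVP, 27.5 kcal/mol at B3LYP/6-31G(d), 23.9 kcal/mol at B3LYP-D3(BJ)/def2-TZVP, 27.3 kcal/mol at ωB97M-V/def2-TZVP and 26.1 kcal/mol at ωB97X-D/6-311+G(d,p).

Now the other end of the step. I set the separated products against the separated reactants, in the same order of levels. The geometry's own level gives a -4.0 kcal/mol reaction energy in electronic energy between the separate, relaxed molecules of the two sides at B3LYP-D3(BJ)/def2-SVP in the gas phase. Next comes a -3.1 kcal/mol reaction energy in electronic energy between the separate, relaxed molecules of the two sides at B3LYP/6-31G(d)//B3LYP-D3(BJ)/def2-SVP in the gas phase. I write down a -2.8 kcal/mol reaction energy in electronic energy between the separate, relaxed molecules of the two sides at B3LYP-D3(BJ)/def2-TZVP//B3LYP-D3(BJ)/def2-SVP in the gas phase beside it. Then I reach a -3.3 kcal/mol reaction energy in electronic energy between the separate, relaxed molecules of the two sides at ωB97M-V/def2-TZVP//B3LYP-D3(BJ)/def2-SVP in the gas phase. The set closes with a -3.5 kcal/mol reaction energy in electronic energy between the separate, relaxed molecules of the two sides at ωB97X-D/6-311+G(d,p)//B3LYP-D3(BJ)/def2-SVP in the gas phase.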